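We give the forecaster the structures, the bonds that change, the level, the medium and the question, and we hold back every number of the calculation. Let us put the drawing on the board: `c1(n(cnc2c(csc12)-c1cccc(c1)F)-c1cc[c:5]([cH:9][cH:3]1)OC)=O.F[C:8](F)F>>c1(-c2cccc(c2)F)c2ncn(c(c2sc1)=O)C1C=C[C:5]([C@H:9]([C:8](F)(F)F)[CH:3]=1)OC`. In kind, the step is an attack of a small carbon radical on a ring carbon of a six-membered aromatic ring.

Let us read the drawing together. The substrate carries a methoxy group on C5, and C9 is the ring carbon next to it, with C3 on its other side. C9-C8 forms between that ring carbon and the carbon of the trifluoromethyl radical. As drawn, C5-C9 and C9-C3 are single bonds in the product, and the radical centre of the product is drawn on C5.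

Now we follow the forecaster's thinking. The forecaster judged that the strong new carbon-carbon bond would make the step clearly exothermic. It reasoned that the transition state should therefore come early. The forecaster expected the electron-poor radical to draw on the methoxy group, which should donate density to the neighbouring ring position. The forecaster thought the oxygen on C5 could stabilize the spin in the adduct directly. It reasoned that the heterocyclic nitrogen substituent should slightly offset this activation. The forecaster assumed that a pyramidal radical would need little reorganization. Weak attraction between substrate and radical should lower the transition state somewhat, and the forecaster argued that the lost aromatic character would keep the barrier from vanishing. For so early a transition state, the forming C9-C8 bond should be long.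

We turn to the calculation. Barriers count from the separated molecules, in gas-phase electronic energy. The origin of energies and coordinates is OrbMol v2, which is a neural network potential.

How high is the step? We read a barrier of 2.4 kcal/mol. The blind forecast of 3.5 kcal/mol for the barrier lay 1.1 kcal/mol too high. The step as drawn comes with a reaction energy of -24.3 kcal/mol, between the separate, relaxed molecules of the two sides. The barrier rests on a single initial conformer.

Now we look at the ring around C9. The calculation gives a C5-C9 distance of 1.39 Å at the path's reactant end and a C9-C3 distance of 1.38 Å at the path's start. Next to these we write a C5-C9 distance of 1.41 Å in the transition state and a C9-C3 distance of 1.40 Å at the saddle. Then come a C5-C9 distance of 1.50 Å at the product end of the path and a C9-C3 distance of 1.50 Å at the product end of the path.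

That leaves the new bond, and we write up a C9-C8 distance of 1.54 Å at the end of the path beside C9-C8 of length 2.23 Å at the saddle point. The forecast of 2.35 Å for C9-C8 ended up 0.12 Å too long. The potential mimics ωB97M-V in def2-TZVPD. To match DFT on steps of this kind, the energy of the separated reactants was raised by four tenths of a kcal/mol.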